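What do the two sides of this step look like, atom by atom, and which bonds change between them?

Begin with the groups on the reacting atoms in the step as drawn: `N#CC[C:6](CC#N)=[S+:3][O-:7].c1coc(C[C:5]#[CH:8])n1>>N#CC[C:6]1(CC#N)[S:3][O:7][CH:8]=[C:5]1Cc1ncco1`. As drawn, from left to right, this step is a 1,3-dipolar cycloaddition of a sulfine (a thiocarbonyl oxide) to an alkyne.

In the sulfine `N#CC[C:6](CC#N)=[S+:3][O-:7]`, C6 carries two cyanomethyl groups, and a methylene stands between C6 and each cyano group. C6 is double-bonded to S3. S3 bears a formal positive charge and is bonded to O7, which bears a formal negative charge. In the alkyne `[CH:8]#[C:5]Cc1ncco1`, C5 and C8 share the triple bond. C8 is the terminal carbon and carries one hydrogen. C5 is the internal carbon and carries a methylene. That methylene links it to an oxazole, a five-membered ring holding one oxygen and one nitrogen, at the ring carbon lying between those two heteroatoms.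

The product `N#CC[C:6]1(CC#N)[S:3][O:7][CH:8]=[C:5]1Cc1ncco1` is a neutral molecule with a new five-membered ring, made up of C6, S3, O7, C8 and C5. Two bonds form: C6-C5 joins the sulfine carbon to the internal alkyne carbon, and O7-C8 joins the sulfine oxygen to the terminal alkyne carbon. C6-S3 drops to a single bond, and C5-C8 drops to a double bond. No bond is lost outright. On the product side, C6 is bonded to S3, to C5 and to its two methylene carbons, and it has no hydrogen. S3 and O7 carry no formal charge there.

Only the level of the energy changes: the geometries are those of B3LYP-D3(BJ)/def2-SVP; a reaction energy is the difference between the separate, relaxed molecules of the two sides; the comparison is of electronic energies in the gas phase. The reaction energy of this step is -56.1 kcal/mol at B3LYP/def2-SVP, -68.1 kcal/mol at B3LYP-D3(BJ)/def2-SVP; that is a shift of -12.0 kcal/mol. Within the class, over 679 counted steps, shifts run from -10.6 kcal/mol to -6.5 kcal/mol in eight cases of ten, with a median of -8.7 kcal/mol; among those counted, this step lies under that span. Given a further step of the class, the class's rule gives its reaction energy at B3LYP-D3(BJ)/def2-SVP as the one at B3LYP/def2-SVP less 8.7 kcal/mol; the margin is 2.2 kcal/mol, that span's farthest reach from its median; what the margin covers is the shift's spread among the counted steps, not the error of either level. For this step the rule yields -56.1 kcal/mol less 8.7 kcal/mol, that is -64.8 kcal/mol; the value computed at B3LYP-D3(BJ)/def2-SVP is -68.1 kcal/mol, 3.3 kcal/mol away, outside the margin. A basis as small as def2-SVP describes oxidised sulfur poorly. B3LYP-D3(BJ)/def2-SVP puts this step's reaction energy too low: on the same geometries ωB97M-V/def2-TZVP gives -56.0 kcal/mol.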